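I begin with what the drawing gives me. The dipole is `C/[N+:1]([CH2-:6])=[CH:7]/[C:2](C)=O`. N1 carries a methyl group and stands between C6 and C7. C6 is a plain methylene end. C7 carries the acetyl group, joined through C2. The alkene is `C/[CH:8]=[CH:9]\OC(F)(F)F`. C8 carries a methyl group. C9 carries the trifluoromethoxy group through its oxygen. The two substituents are drawn cis across C8-C9.

Two new carbon-carbon bonds must form, and the ends can pair in two ways. One way is `C/[N+:1]([CH2-:6])=[CH:7]/[C:2](C)=O.C/[CH:8]=[CH:9]\OC(F)(F)F>>C[N:1]1[CH2:6][C@@H:8](C)[C@@H:9](OC(F)(F)F)[C@H:7]1[C:2](C)=O`, and the other is `C/[N+:1]([CH2-:6])=[CH:7]/[C:2](C)=O.C/[CH:8]=[CH:9]\OC(F)(F)F>>C[N:1]1[CH2:6][C@@H:9](OC(F)(F)F)[C@@H:8](C)[C@H:7]1[C:2](C)=O`. Either way I get a saturated ring of five atoms, one of them nitrogen, and N1-C7 and C8-C9 drop to single bonds. Paths 4 and 3 make C6-C8 and C7-C9. Paths 2 and 1 make C6-C9 and C7-C8. Within each pairing the paths go by name: the transition states of paths 4 and 2 are exo, and those of paths 3 and 1 are endo. Path 4 ends at `C[C:2](=O)[C@@H:7]1[C@H:9](OC(F)(F)F)[C@H:8](C)[CH2:6][N:1]1C` and path 3 at `C[C:2](=O)[C@H:7]1[C@H:9](OC(F)(F)F)[C@H:8](C)[CH2:6][N:1]1C`, two products that differ in the configuration at C7. Path 2 ends at `CC(=O)[C@@H]1[C@H](C)[C@H](OC(F)(F)F)CN1C` and path 1 at `CC(=O)[C@@H]1[C@@H](C)[C@@H](OC(F)(F)F)CN1C`.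

Now I set down what one would expect from these structures. The forecaster reasoned that the acetyl group would draw the negative charge of the dipole onto itself. That would make C7 the nucleophilic end and C6 the electrophilic end. The oxygen should polarise the alkene in turn. C8 would be the nucleophilic end and C9 the electrophilic end. The matched pairing would then be C6 with C8 and C7 with C9. The forecaster reasoned that paths 1 and 2 would pair nucleophile with nucleophile and electrophile with electrophile. It reasoned that they would also join the methyl-bearing C8 to the acetyl-bearing C7. The forecaster mistakenly thought that an endo approach would tuck the methyl and trifluoromethoxy groups next to the acetyl group, though in the drawn products it is the exo paths that put them cis to that group. From that mistaken premise it reasoned that exo would lie below endo in both pairings. The forecaster expected that path 4 would have the lowest barrier and that path 3, path 2 and path 1 would come next in that order.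

What follows is electronic energy at ωB97M-V/def2-TZVP on geometries from B3LYP-D3(BJ)/def2-SVP in the gas phase, with each barrier counted from the separated molecules, wherever nothing else is named. As to the ordering of the four barriers, the blind forecast that the barriers would rise in the order path 4, path 3, path 2 and path 1 stays open: the calculation does not settle it: in rising order of the barrier in electronic energy above the separated molecules at ωB97M-V/def2-TZVP//B3LYP-D3(BJ)/def2-SVP in the gas phase: path 3, 6.9 kcal/mol, and path 1, 7.3 kcal/mol, and path 4, 7.4 kcal/mol, and path 2, 7.8 kcal/mol, about the same.

I go to the saddle points now, one at a time. Bond orders are Wiberg bond orders in the IAO basis and charges are IAO charges, at B3LYP-D3(BJ)/def2-SVP. I take path 4. C7-C9 at the transition state of path 4, 2.54 Å, is longer than C6-C8, 2.16 Å. Its partner in the pairing is path 3. C6-C8 at the transition state of path 3, 2.19 Å, is shorter than C7-C9, 2.50 Å. I turn to the other pairing and take path 2. C6-C9 at the transition state of path 2, 2.12 Å, is shorter than C7-C8, 2.64 Å. I can state the progress of these two bonds. At the transition state of path 2, C7-C8 is less advanced than C6-C9. Path 1 remains. C7-C8 at the transition state of path 1, 2.52 Å, is longer than C6-C9, 2.18 Å. I settle where these saddle points stand along the way. The transition state is early in all four paths.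

I read the alkene carbons next, with C9 with a charge of 0.00 e at the transition state of path 4 and C8 with a charge of -0.16 e. The other pairing has C9 with a charge of 0.01 e at the transition state of path 2 and C8 with a charge of -0.14 e.

Back to the barriers, and I hold each one against path 3. The barrier in electronic energy above the separated molecules at ωB97M-V/def2-TZVP//B3LYP-D3(BJ)/def2-SVP in the gas phase of path 1 and that of path 3 lie 0.4 kcal/mol apart, which counts as about the same. The barrier in electronic energy above the separated molecules at ωB97M-V/def2-TZVP//B3LYP-D3(BJ)/def2-SVP in the gas phase of path 4 and that of path 3 lie 0.5 kcal/mol apart, which counts as about the same. The barrier in electronic energy above the separated molecules at ωB97M-V/def2-TZVP//B3LYP-D3(BJ)/def2-SVP in the gas phase of path 2 and that of path 3 lie 0.9 kcal/mol apart, which counts as about the same. Over all four I note a range of 0.9 kcal/mol between the lowest and the highest value of the barrier in electronic energy above the separated molecules at ωB97M-V/def2-TZVP//B3LYP-D3(BJ)/def2-SVP in the gas phase in the series. I commit to this much on the closest pair. Path 3 and path 1 lie too close to name a winner.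

I also want the barriers from the functional behind the geometries. The calculation has a barrier of 2.5 kcal/mol in electronic energy above the separated molecules at B3LYP-D3(BJ)/def2-SVP in the gas phase on path 4. Next comes a barrier of 1.7 kcal/mol in electronic energy above the separated molecules at B3LYP-D3(BJ)/def2-SVP in the gas phase on path 3. Then comes a barrier of 2.9 kcal/mol in electronic energy above the separated molecules at B3LYP-D3(BJ)/def2-SVP in the gas phase on path 2. Then comes a barrier of 3.0 kcal/mol in electronic energy above the separated molecules at B3LYP-D3(BJ)/def2-SVP in the gas phase on path 1.

My last question is the energy of the whole reaction. In rising order of the reaction energy in electronic energy between the separate, relaxed molecules of the two sides at ωB97M-V/def2-TZVP//B3LYP-D3(BJ)/def2-SVP in the gas phase: path 3, -57.7 kcal/mol, and path 1, -57.4 kcal/mol, and path 2, -57.4 kcal/mol, about the same; path 4, -56.0 kcal/mol.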